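At the reactant end of the path stand two partners, the sulfine `[CH2:7]=[S+:1][O-:9]` and the alkyne `CCOC(=O)[C:3]#[CH:8]`. In the sulfine, S1 is the middle atom of a chain of three: it carries a double bond to the methylene end C7, a single bond to O9 and the formal positive charge, while O9 carries the formal negative charge. In the alkyne, C3 and C8 are joined by a triple bond; C3 bears the ethyl ester group and C8 bears one hydrogen. The reaction as drawn is `[CH2:7]=[S+:1][O-:9].CCOC(=O)[C:3]#[CH:8]>>CCOC(=O)[C:3]1=[CH:8][O:9][S:1][CH2:7]1`. The step drawn here, read from left to right, is a 1,3-dipolar cycloaddition of a sulfine (a thiocarbonyl oxide) to an alkyne. Comparing the two sides of the drawing fixes what has to change. Two bonds form, C7-C3 and O9-C8, and they join the two molecules into a ring of five atoms: C3, C8, O9, S1 and C7. In that ring O9 is bonded to S1 and C8, and C7 to S1 and C3, so S1 stands between a carbon and an oxygen. C7-S1 drops to a single bond. C3-C8 is drawn triple on the left and double on the right, and it is the one double bond of the new ring. S1-O9 is drawn single on both sides. In the product S1 and O9 carry no formal charge, and the ester group stands unchanged on C3, outside the ring. What the drawing leaves open is where the transition state lies on the path and how high its barrier is. The energies need a convention: unless something else is named, an energy here is an electronic energy at B3LYP-D3(BJ)/def2-SVP in the gas phase, and a barrier is counted from the complex of the two partners. For the bonds, the bond orders are of Wiberg's kind, in the IAO basis. The path has a single stage. The atoms to watch along the path are C7 and C3 on one side, O9 and C8 on the other. 1% into the stretch of the path in which the bonds change, the electronic energy at B3LYP-D3(BJ)/def2-SVP in the gas phase stands at 7.3 kcal/mol above the complex of the two partners; C7-C3 is 2.75 Å long (bond order 0.04), O9-C8 is 2.40 Å long (0.08). Where does the transition state lie? The transition state comes at 34% of the stretch of the path in which the bonds change. Judged by how far the bond changes have come, the transition state is early. How high is the barrier? The climb to it comes out as a 16.9 kcal/mol barrier in electronic energy above the complex of the two partners at B3LYP-D3(BJ)/def2-SVP in the gas phase, beside a 23.6 kcal/mol barrier in electronic energy above the complex of the two partners at ωB97M-V/def2-TZVP//B3LYP-D3(BJ)/def2-SVP in the gas phase. How long are C7-C3 and O9-C8 at this point of the path? 34% into the stretch of the path in which the bonds change, the electronic energy at B3LYP-D3(BJ)/def2-SVP in the gas phase stands at 16.9 kcal/mol above the complex of the two partners; C7-C3 is 2.31 Å long (bond order 0.29), O9-C8 is 2.01 Å long (0.37). The point at 34% of that stretch is not the path's end: its energy stands 84.0 kcal/mol above the minimum at the product end of the path. The step has a reaction energy of -67.1 kcal/mol in electronic energy between the minima at the two ends of the path at B3LYP-D3(BJ)/def2-SVP in the gas phase. The def2-SVP basis is too small for the bonds of oxidised sulfur. This step's reaction energy is better taken from ωB97M-V/def2-TZVP, which on the same geometries gives -55.9 kcal/mol.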